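Which atoms of these two molecules end up bonded to each other in this step, and what is its reaction energy?

Let us take the drawing as it stands: `N#CC[C:7]#[N+:6][S-:8].COC(=O)[C:2](SC)=[CH2:3]>>COC(=O)[C@:2]1(SC)[S:8][N:6]=[C:7](CC#N)[CH2:3]1`.

The step drawn here, read from left to right, is a 1,3-dipolar cycloaddition of a nitrile sulfide to an alkene.

Next to the reacting carbon C7 of the nitrile sulfide `N#CC[C:7]#[N+:6][S-:8]` sits a cyanomethyl group. C7 is triple-bonded to N6, S8 is the terminal atom, and N6 stands between the two. N6 bears the formal positive charge and S8 the formal negative one. In the alkene `[CH2:3]=[C:2](SC)C(=O)OC`, C3 is a methylene end, while C2 carries a methylthio group and a methyl ester group.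

On the product side stands one molecule, `COC(=O)[C@@:2]1(SC)[CH2:3][C:7](CC#N)=[N:6][S:8]1`, a five-membered ring. Two bonds are new: C7-C3 forms between the nitrile carbon and the methylene end, and S8-C2 forms between the sulfur and the alkene carbon that carries the two groups. The C3-C2 double bond drops to a single bond, and C7-N6 drops to a double bond. No bond is lost outright. The formal charges on N6 and S8 are gone in the product. Neither reactant has a stereocentre as drawn, whereas C2 is one in the product, drawn with a single configuration.

Both reaction energies are taken between the separate, relaxed molecules of the two sides, the reactant side's energy being taken off the product side's; throughout this class two molecules become one; geometries, harmonic frequencies and energies are all computed at B3LYP-D3(BJ)/def2-SVP in the gas phase; 298.15 K, every species an ideal gas at 1 atm. The correction of this step is +17.5 kcal/mol: its reaction energy is -51.4 kcal/mol in electronic energy and -33.9 kcal/mol in free energy. +15.2 kcal/mol is the entropy term by itself: two freely moving molecules have become one, which trades translation and rotation for vibration; beside the entropy term stands +2.3 kcal/mol of zero-point energy and thermal enthalpy. Across all classes, over 22,021 computed steps in which two molecules become one (none larger than 28 non-hydrogen atoms), around a median of +18.1 kcal/mol, four in five of the corrections lie from +16.1 kcal/mol to +19.7 kcal/mol; so a step of no known class is estimated by its electronic reaction energy plus 18.1 kcal/mol, with 2.0 kcal/mol as the margin. That count is mostly of cycloadditions, though, and a whole class of any kind can lie outside its margin, often at about 15 kcal/mol. +17.5 kcal/mol is the median correction of 792 counted steps of this one class; four in five of them lie from +16.2 kcal/mol to +18.8 kcal/mol; this step lies inside that range. To estimate the reaction energy in free energy of a further step of this class, add 17.5 kcal/mol to its electronic reaction energy and allow 1.3 kcal/mol, as far as that range reaches from the median; the margins told here describe the correction's spread, not the reaction energy's accuracy. For this step the count of molecules alone leads to -33.3 kcal/mol, the calculation to -33.9 kcal/mol: a gap of 0.6 kcal/mol, inside the count's margin of 2.0 kcal/mol. With the class's median, -51.4 kcal/mol plus 17.5 kcal/mol, the estimate for this step, -33.9 kcal/mol, meets the computed value to the tenth; of the two the class's rule lands nearer. B3LYP-D3(BJ)/def2-SVP puts this step's electronic reaction energy too high: on the same geometries ωB97M-V/def2-TZVP gives -58.5 kcal/mol.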